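`CC(C)(C)[C:1]([C-:7](C#N)[N+:6](C1CC1)=[CH2:8])=[O:5]`

Look at the drawing with me. C7 carries the formal negative charge and the cyano group. N6 carries the formal positive charge and the cyclopropyl group, and it is double-bonded to C8, a methylene end. Next to C7 stands C1, which holds the tert-butyl group and a double bond to O5. Here is the step: `CC(C)(C)[C:1]([C-:7](C#N)[N+:6](C1CC1)=[CH2:8])=[O:5]>>CC(C)(C)[C:1]1=[C:7](C#N)[N:6](C2CC2)[CH2:8][O:5]1`.

As drawn, from left to right, this step is a ring closure of an acyl azomethine ylide to a 4-oxazoline.

What has to change? C8-O5 forms and closes a ring of five atoms: O5, C1, C7, N6 and C8. N6-C8 drops to a single bond, C1-O5 drops to a single bond, and C7-C1 rises to a double bond. The saddle point and the minima on both sides were optimised at B3LYP-D3(BJ)/def2-SVP, and every other level you meet in this case is a single point on those geometries. So what should you ask? How high is the barrier to this closure, and how far does that number differ from level to level? Where does the product lie against the reactant?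

One convention before the numbers: what follows is electronic energy at B3LYP-D3(BJ)/def2-SVP in the gas phase, with each barrier counted from the reactant at its lowest located minimum, wherever nothing else is named. How high is the saddle point, then? The calculation finds a barrier of 7.8 kcal/mol in electronic energy above the reactant at its lowest located minimum at B3LYP-D3(BJ)/def2-SVP in the gas phase. Now keep the structures and change the level. The first single point gives a barrier of 8.5 kcal/mol in electronic energy above the reactant at its lowest located minimum at M06-2X/6-31G(d)//B3LYP-D3(BJ)/def2-SVP in the gas phase. What does a second method say? You get a barrier of 6.6 kcal/mol in electronic energy above the reactant at its lowest located minimum at ωB97X-D/def2-SVP//B3LYP-D3(BJ)/def2-SVP in the gas phase. Now hold that method and swap the basis set, and you arrive at a barrier of 6.5 kcal/mol in electronic energy above the reactant at its lowest located minimum at ωB97X-D/6-311+G(d,p)//B3LYP-D3(BJ)/def2-SVP in the gas phase.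

Now turn to the two ends of the step. On the geometry's own level you have a reaction energy that comes to -6.8 kcal/mol in electronic energy between the reactant and the product, each at its lowest located minimum at B3LYP-D3(BJ)/def2-SVP in the gas phase. The first single point brings a reaction energy that comes to -12.5 kcal/mol in electronic energy between the reactant and the product, each at its lowest located minimum at M06-2X/6-31G(d)//B3LYP-D3(BJ)/def2-SVP in the gas phase. Next comes a reaction energy that comes to -12.0 kcal/mol in electronic energy between the reactant and the product, each at its lowest located minimum at ωB97X-D/def2-SVP//B3LYP-D3(BJ)/def2-SVP in the gas phase. The last single point brings a reaction energy that comes to -11.0 kcal/mol in electronic energy between the reactant and the product, each at its lowest located minimum at ωB97X-D/6-311+G(d,p)//B3LYP-D3(BJ)/def2-SVP in the gas phase.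

How far apart do the barriers stand? Take the levels in the same order, each against the geometry's own. To begin with, set against B3LYP-D3(BJ)/def2-SVP, M06-2X/6-31G(d)//B3LYP-D3(BJ)/def2-SVP moves the barrier, counted from the reactant at its lowest located minimum, by 0.7 kcal/mol: the two values count as about the same; both barriers are in electronic energy in the gas phase. Now the second method on its first basis set: set against B3LYP-D3(BJ)/def2-SVP, ωB97X-D/def2-SVP//B3LYP-D3(BJ)/def2-SVP lowers the barrier, counted from the reactant at its lowest located minimum, by 1.2 kcal/mol; both barriers are in electronic energy in the gas phase. And with the other basis set, set against B3LYP-D3(BJ)/def2-SVP, ωB97X-D/6-311+G(d,p)//B3LYP-D3(BJ)/def2-SVP lowers the barrier, counted from the reactant at its lowest located minimum, by 1.3 kcal/mol; both barriers are in electronic energy in the gas phase.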